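`CS/[CH:4]=[CH:2]/[CH:6]=[CH2:9].O=[N+]([O-])[C:5]#[C:1]C(F)(F)F`

Change one group and nothing else: on C4 of the diene, the methylthio member carries a methylthio group where the methyl member carries a methyl group. Here is the methylthio reaction as drawn: `CS/[CH:4]=[CH:2]/[CH:6]=[CH2:9].O=[N+]([O-])[C:5]#[C:1]C(F)(F)F>>CS[C@@H:4]1[CH:2]=[CH:6][CH2:9][C:5]([N+](=O)[O-])=[C:1]1C(F)(F)F`. The methyl member has the diene `C=C/C=C/C` and meets the same alkyne, `O=[N+]([O-])[C:5]#[C:1]C(F)(F)F`, with its nitro group on C5 and its trifluoromethyl group on C1.

Where does the varied group sit? Directly on a reacting atom: C4 gains a bond. Two bonds form, C4-C1 at one end of the diene and C9-C5 at the other, and the reacting atoms form a ring of six atoms at the transition state. So you have three open questions. What does the swap do to the barrier? Does it touch C4-C1 alone, or C9-C5 as well? Do the two new bonds change evenly?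

Begin with the energies. Unless the sentence names something else, read every energy as electronic energy at ωB97M-V/def2-TZVP on geometries from B3LYP-D3(BJ)/def2-SVP in the gas phase and every barrier as measured from the separated molecules. What happens to the barrier, then? In the calculation, going from the methyl member to the methylthio member lowers the barrier in electronic energy above the separated molecules at ωB97M-V/def2-TZVP//B3LYP-D3(BJ)/def2-SVP in the gas phase by 1.8 kcal/mol, from 8.5 kcal/mol to 6.7 kcal/mol.

Now look at each transition state. The group stands on C4. The bond to ask about is C4-C1. How long is it in each member? C4-C1 at the transition state of the methylthio member, 2.69 Å, is longer than that bond at the transition state of the methyl member, 2.58 Å. And what about the bond at the other end of the diene? Here C9-C5 at the transition state of the methyl member, 2.28 Å, is longer than that bond at the transition state of the methylthio member, 2.21 Å.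

How far have the two new bonds come? By bond order is meant the Wiberg bond order in the IAO basis, at B3LYP-D3(BJ)/def2-SVP. With that term fixed, the mean share of their change in bond order that the two forming bonds have made at the transition state of the methyl member, 21%, and that at the transition state of the methylthio member, 20%, are about the same. And where on the path do these saddle points stand? The transition state is early in both members. How evenly do the two bonds change? The synchronicity at the transition state of the methylthio member, 0.66, is smaller than that at the transition state of the methyl member, 0.85.

Where does the step end? Both members close a six-membered ring: C9-C6 and C2-C4 drop to a single bond, C5-C1 drops from a triple to a double bond, and C6-C2 rises to a double bond. For the energy of that step, the reaction energy in electronic energy between the separate, relaxed molecules of the two sides at ωB97M-V/def2-TZVP//B3LYP-D3(BJ)/def2-SVP in the gas phase for the methylthio member, -85.8 kcal/mol, is lower than that for the methyl member, -84.7 kcal/mol. You can also set a second pair of barriers side by side: the barrier in electronic energy above the separated molecules at B3LYP-D3(BJ)/def2-SVP in the gas phase for the methylthio member, 0.0 kcal/mol, is lower than that for the methyl member, 2.7 kcal/mol.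

Does the C4-C1 distance at the transition state go along with the barrier in this pair?

In this pair the lower barrier in electronic energy above the separated molecules at ωB97M-V/def2-TZVP//B3LYP-D3(BJ)/def2-SVP in the gas phase goes with the longer C4-C1 distance at the transition state.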